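`COC(=O)[C:8](C#N)=[N+:7]=[N-:6].Br[C:3]#[CH:9]`

The bonds change in a ring of five atoms: C8, N7 and N6 of `COC(=O)[C:8](C#N)=[N+:7]=[N-:6]`, and C3 and C9 of `Br[C:3]#[CH:9]`. C8 carries the ester group and the cyano group, C3 carries bromine, and C9 carries hydrogen. Two bonds form in the same step: C8-C9 forms, and N6-C3 forms. C8-N7 drops to a single bond, and C9-C3 drops to a double bond. The product `COC(=O)[C@@:8]1(C#N)[N:7]=[N:6][C:3](Br)=[CH:9]1` is a ring of five members as drawn. There is one saddle point, but how high does it lie, in which kind of energy, and counted from where?

A convention comes before any number: unless something else is named, an energy here is an electronic energy at ωB97M-V/def2-TZVP on geometries from B3LYP-D3(BJ)/def2-SVP in the gas phase, and a barrier is counted from the separated molecules. In that convention the calculation finds a barrier in electronic energy above the separated molecules at ωB97M-V/def2-TZVP//B3LYP-D3(BJ)/def2-SVP in the gas phase that comes to 22.0 kcal/mol.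

What does the kind of energy do to this number? The geometry level supplies the corrections, and there going from electronic energy to electronic energy with zero-point energy at B3LYP-D3(BJ)/def2-SVP in the gas phase moves the barrier, counted from the separated molecules, by 0.4 kcal/mol, which counts as about the same. The enthalpy of activation is the difference in enthalpy between the transition state and the chosen reference, that is, the electronic energy supplemented by zero-point and thermal terms. For this step going from electronic energy to enthalpy at B3LYP-D3(BJ)/def2-SVP in the gas phase moves the barrier, counted from the separated molecules, by 0.0 kcal/mol, which counts as about the same. The free energy is the next kind, and going from electronic energy to free energy (harmonic, 1 atm) at B3LYP-D3(BJ)/def2-SVP in the gas phase raises the barrier, counted from the separated molecules, by 11.2 kcal/mol. How are the low vibrational modes handled? With the alternative treatment, going from electronic energy to free energy (low modes after Grimme, 1 atm) at B3LYP-D3(BJ)/def2-SVP in the gas phase raises the barrier, counted from the separated molecules, by 12.0 kcal/mol. Which standard state is meant? With the same treatment of the low modes at the other standard state, the saddle point shows a barrier in free energy (low modes after Grimme, 1 M) above the separated molecules at ωB97M-V/def2-TZVP//B3LYP-D3(BJ)/def2-SVP in the gas phase that comes to 32.1 kcal/mol.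

The remaining question is the starting point of the count. Which other zero do two molecules offer once they have met? For the same saddle point the optimised structures yield a barrier in electronic energy above the complex of the two partners at ωB97M-V/def2-TZVP//B3LYP-D3(BJ)/def2-SVP in the gas phase that comes to 25.6 kcal/mol. Beside it stands a barrier in free energy (low modes after Grimme, 1 M) above the complex of the two partners at ωB97M-V/def2-TZVP//B3LYP-D3(BJ)/def2-SVP in the gas phase that comes to 26.7 kcal/mol. How far apart do the two zeros lie at the level of the geometry itself? There, counted from the complex of the two partners the barrier in electronic energy at B3LYP-D3(BJ)/def2-SVP in the gas phase is 6.0 kcal/mol higher than counted from the separated molecules. The depth of the complex is no sharp number here: in a double-zeta basis close partners borrow each other's basis functions, and that lowers both the complex and the transition state by a few kcal/mol against the separated molecules.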